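`C[C:7]1(C)[CH:9]=[CH:6][C:5](c2ncco2)=[CH:3][S:2]1`

Two methyl groups sit on C7, the saturated ring carbon, and C7 is bonded directly to the ring sulfur S2. An oxazolyl group sits on C5, which is joined to C3, and C3, carrying one hydrogen, is joined to S2. The remaining ring atoms, C6 and C9, each carry one hydrogen and link C5 back to C7, so the six-membered ring runs S2, C3, C5, C6, C9, C7. As drawn, that ring holds two double bonds, C5-C3 and C9-C6.

The reaction under discussion is `C[C:7]1(C)[CH:9]=[CH:6][C:5](c2ncco2)=[CH:3][S:2]1>>C[C:7](C)=[CH:9]/[CH:6]=[C:5](/c1ncco1)[CH:3]=[S:2]`.

The step drawn here, read from left to right, is a six-electron ring opening of a 2H-thiopyran, in which the bond from sulfur to the saturated ring carbon breaks, to an open-chain thiocarbonyl compound with a cis middle double bond.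

One bond breaks, S2-C7, and none forms. Across the drawing, S2-C3, C7-C9 and C6-C5 each rise to a double bond, while C9-C6 and C5-C3 each drop to a single bond. The open form keeps both methyl groups on C7 and the oxazolyl group on C5.

From these structures alone, one would expect the electrons to reorganise in a single synchronous motion through one transition state. The forecaster reasoned that a carbon-sulfur double bond should be a poor thing to gain, so the ring should be the more stable side. The forecaster concluded that the opening should be endothermic, and that the transition state should resemble the open product. The forecaster expected the weakness of that double bond to push the barrier up, while the two methyl groups on C7 and the oxazolyl group on C5 should temper it.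

For the calculation, energies are given in electronic energy at B3LYP-D3(BJ)/def2-SVP in the gas phase and a barrier is counted from the minimum at the reactant end of the path, unless something else is named. Throughout, the charges are IAO charges and the bond orders are of Wiberg's kind, in the IAO basis.

The atoms to look at are S2 and C7: 25% of the way along the stretch of the path in which the bonds change, the electronic energy at B3LYP-D3(BJ)/def2-SVP in the gas phase lies 14.1 kcal/mol above the minimum at the reactant end of the path; S2-C7 measures 2.23 Å (bond order 0.76).

How many stages does the path have? The blind forecast that the path would run in one stage holds: the path runs in one stage.

Where along the path does the transition state lie? The transition state lies at 74% of the stretch of the path in which the bonds change. The blind forecast that the transition state would be late holds: judged by how far the bond change has come at the transition state, 79% (under 40% early, over 60% late), the transition state is late; the per cent of the stretch says where it lies on the way, which is another measure.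

How high does the transition state stand? The climb comes out as a 31.6 kcal/mol barrier at ωB97M-V/def2-TZVP//B3LYP-D3(BJ)/def2-SVP in the gas phase, in electronic energy, above the minimum at the reactant end of the path. Beside it stands a 23.8 kcal/mol barrier at B3LYP-D3(BJ)/def2-SVP in the gas phase, in electronic energy, above the minimum at the reactant end of the path. The blind forecast of 27.0 kcal/mol for the barrier in electronic energy above the minimum at the reactant end of the path at B3LYP-D3(BJ)/def2-SVP in the gas phase lies 3.2 kcal/mol over the calculated value.

Beyond the transition state, S2 and C7 are again the atoms to read: 98% of the way along the stretch of the path in which the bonds change, the electronic energy at B3LYP-D3(BJ)/def2-SVP in the gas phase lies 22.9 kcal/mol above the minimum at the reactant end of the path; S2-C7 measures 2.93 Å (bond order 0.09).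

The path goes on beyond the point at 98% of that stretch: the energy there is still 2.2 kcal/mol above the minimum at the product end of the path. The calculation gives a reaction energy of 20.7 kcal/mol at B3LYP-D3(BJ)/def2-SVP in the gas phase, in electronic energy, between the minima at the two ends of the path.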